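`c1cc[n:8]cc1.CO[CH2:5][Br:2]`

C5 is a methylene carbon, and I note its two neighbours that are not hydrogen: Br2 and a methoxy oxygen. N8 is the one nitrogen of a six-membered ring, and it carries no substituent. I have two reactants, `c1ccncc1` and `COCBr`. The step as drawn is `c1cc[n:8]cc1.CO[CH2:5][Br:2]>>CO[CH2:5][n+:8]1ccccc1.[Br-:2]`. The step drawn here, read from left to right, is a Menshutkin-type alkylation of an azine at nitrogen by an alkyl halide. I read off the changes. N8-C5 forms. C5-Br2 breaks. Those are the two bonds that change. The ring stays a six-membered ring. N8 ends up with a formal positive charge, and Br2 leaves as bromide with a formal negative charge.

The forecaster reasoned that the lone pair on the oxygen should help Br2 leave. It reasoned that C5 would take on cationic character before N8 was fully engaged. The forecaster expected C5-Br2 to change before N8-C5. The forecaster thought that a neutral ring nitrogen would be a modest nucleophile. It reasoned that the oxygen help and the polar continuum should lower the barrier of this substitution. The forecaster expected an early transition state because the leaving group should loosen first. The forecaster expected a single transition state with no intermediate, so the path should run in one stage.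

I now turn to the calculation. The level is B3LYP-D3(BJ)/ma-def2-SVP (with p functions on hydrogen) in a conductor-like polarizable continuum model of acetonitrile and the energies are given in electronic energy, unless something else is named; a barrier is counted from the complex of the two partners; the geometries were optimised in that medium too. Bond orders are Wiberg bond orders in the IAO basis and charges are IAO charges. I commit to one pair of bonds and keep my eye on them: N8-C5 and C5-Br2. At 26% of the stretch of the path in which the bonds change the electronic energy at B3LYP-D3(BJ)/ma-def2-SVP (with p functions on hydrogen) in a conductor-like polarizable continuum model of acetonitrile is 3.7 kcal/mol above the complex of the two partners, with N8-C5 at 2.59 Å (bond order 0.09), C5-Br2 at 2.46 Å (0.50).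

Where does the transition state lie? The transition state comes at 34% of the stretch of the path in which the bonds change. The blind forecast that the transition state would be early holds: the two forming and breaking bonds have made 34% of their change in bond order at the transition state, on average: by that measure (under 40% early, over 60% late) it is early; where it lies on the way, in per cent of the stretch, is another measure.

How high is it? The calculation gives a barrier in electronic energy above the complex of the two partners at ωB97M-V/def2-TZVP//B3LYP-D3(BJ)/ma-def2-SVP (with p functions on hydrogen) in a conductor-like polarizable continuum model of acetonitrile that comes to 7.2 kcal/mol. Beside it stands a barrier in electronic energy above the complex of the two partners at B3LYP-D3(BJ)/ma-def2-SVP (with p functions on hydrogen) in a conductor-like polarizable continuum model of acetonitrile that comes to 4.0 kcal/mol. The blind forecast of 13.0 kcal/mol for the barrier in electronic energy above the complex of the two partners at B3LYP-D3(BJ)/ma-def2-SVP (with p functions on hydrogen) in a conductor-like polarizable continuum model of acetonitrile was 9.0 kcal/mol too high.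

Now I set C5-Br2 against N8-C5. In which order do they change? C5-Br2 reaches half of its change at 32% of the stretch of the path in which the bonds change, and N8-C5 reaches half of its change at 66% of that stretch. The sequence: the blind forecast that C5-Br2 would change before N8-C5 along the path holds: along the path N8-C5 lags behind C5-Br2.

How many stages does the path have? The forecast that the path would run in one stage holds: the path runs in one stage.

I go on along the path and stay with N8-C5 and C5-Br2. At 96% of the stretch of the path in which the bonds change the electronic energy at B3LYP-D3(BJ)/ma-def2-SVP (with p functions on hydrogen) in a conductor-like polarizable continuum model of acetonitrile is 14.4 kcal/mol below the complex of the two partners, with N8-C5 at 1.65 Å (bond order 0.78), C5-Br2 at 3.29 Å (0.02). At 96% of that stretch the path is not yet at its end: the energy there lies 8.8 kcal/mol above the minimum at the product end of the path. The reaction comes out with a -23.2 kcal/mol reaction energy in electronic energy between the minima at the two ends of the path at B3LYP-D3(BJ)/ma-def2-SVP (with p functions on hydrogen) in a conductor-like polarizable continuum model of acetonitrile.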